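Two bonds have to be made in `[CH:5]#[N+:1][CH2-:4].CC(C)(C)[C:6]#[C:3]C>>CC(C)(C)[C:6]1=[C:3](C)[CH2:4][N:1]=[CH:5]1`: C5-C6 and C4-C3. Nothing is drawn as breaking.

The step drawn here, read from left to right, is a 1,3-dipolar cycloaddition of a nitrile ylide to an alkyne.

I start with the left partner, `[CH:5]#[N+:1][CH2-:4]`. It is a chain of three heavy atoms. N1 stands in the middle and carries the formal positive charge. C5 sits on one side of it, with one hydrogen and a triple bond to N1. C4 sits on the other side, a methylene end with the formal negative charge. So the two ends of this chain are C5 and C4.

Now the right partner, `C[C:3]#[C:6]C(C)(C)C`. Its triple bond joins C6 and C3. C6 carries the tert-butyl group. C3 carries the methyl group. I pair the atoms as the labels demand: C5 goes to C6, and C4 goes to C3. That puts the tert-butyl group on the ring carbon next to C5, and the methyl group on the ring carbon next to C4.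

The product, `C[C:3]1=[C:6](C(C)(C)C)[CH:5]=[N:1][CH2:4]1`, has a five-membered ring. Walking round it, I meet N1, C4, C3, C6 and C5, then N1 again. C6-C3 is drawn triple on the left and double on the right. N1 ends up with a double bond to C5 and a single bond to C4.

That settles the drawing. Now I need numbers, and I fix the terms for them. What follows is electronic energy at B3LYP-D3(BJ)/def2-SVP in the gas phase wherever nothing else is named, with each barrier counted from the complex of the two partners. Bond orders are Wiberg bond orders in the IAO basis and charges are IAO charges.

I follow the path from the reactant end. I watch the gap between C5 and C6 and the gap between C4 and C3. In the calculation, 25% into the stretch of the path in which the bonds change, the electronic energy at B3LYP-D3(BJ)/def2-SVP in the gas phase stands at 14.3 kcal/mol above the complex of the two partners; C5-C6 is 2.52 Å long (bond order 0.19), C4-C3 is 2.44 Å long (0.20).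

Where does the transition state lie? The transition state comes at 26% of the stretch of the path in which the bonds change.

How high is the barrier? The calculation gives a 14.3 kcal/mol barrier in electronic energy above the complex of the two partners at B3LYP-D3(BJ)/def2-SVP in the gas phase, next to a 15.2 kcal/mol barrier in electronic energy above the complex of the two partners at ωB97M-V/def2-TZVP//B3LYP-D3(BJ)/def2-SVP in the gas phase.

How far have the two forming bonds come at the transition state? The two forming bonds have made 20% of their change in bond order at the transition state, on average: by that measure (under 40% early, over 60% late) it is early; where it lies on the way, in per cent of the stretch, is another measure.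

Along the path the bonds change in one stage.

I turn to C5-C6 and C4-C3 once more. 97% into the stretch of the path in which the bonds change, the electronic energy at B3LYP-D3(BJ)/def2-SVP in the gas phase stands at 64.5 kcal/mol below the complex of the two partners; C5-C6 is 1.66 Å long (bond order 0.99), C4-C3 is 1.59 Å long (0.98). At 97% of that stretch the path is not yet at its end: the energy there lies 17.8 kcal/mol above the minimum at the product end of the path. The step carries a reaction energy of -82.3 kcal/mol in electronic energy between the minima at the two ends of the path at B3LYP-D3(BJ)/def2-SVP in the gas phase.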